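`CC(=O)[CH:3]=[N+:7]=[N-:2].CC(C)OC[C:8]#[CH:5]`

Look at the ring of five atoms in which the bonds change, C3, N7, N2, C5 and C8, and read the reaction as drawn: `CC(=O)[CH:3]=[N+:7]=[N-:2].CC(C)OC[C:8]#[CH:5]>>CC(=O)[C@@H:3]1[N:7]=[N:2][CH:5]=[C:8]1COC(C)C`. The step drawn here, read from left to right, is a 1,3-dipolar cycloaddition of a diazo compound to an alkyne. On the left, C3 carries the carbonyl group and begins the chain to N7 and N2, where N7 has a formal positive charge and N2 a formal negative one. The other partner ends in a triple bond between C8 and C5, and C8 carries the side chain with the ether oxygen. Two bonds form, C3-C8 and N2-C5. C3-N7 drops to a single bond, and C8-C5, triple on the left, is a double bond on the right.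

How high is the barrier of this step? One saddle point can be quoted as several correct numbers, so you have two things to ask: which kind of energy, and counted from where? We need a convention before any number: energies are given in electronic energy at ωB97M-V/def2-TZVP//B3LYP-D3(BJ)/def2-SVP in the gas phase and a barrier is counted from the separated molecules, unless something else is named. Take the electronic energy of the saddle point, and the calculation finds a barrier that comes to 17.2 kcal/mol in electronic energy above the separated molecules at ωB97M-V/def2-TZVP//B3LYP-D3(BJ)/def2-SVP in the gas phase.

What happens when you walk along the kinds of energy? With the zero-point energy included, you have a barrier that comes to 18.5 kcal/mol in electronic energy with zero-point energy above the separated molecules at ωB97M-V/def2-TZVP//B3LYP-D3(BJ)/def2-SVP in the gas phase. At B3LYP-D3(BJ)/def2-SVP in the gas phase, electronic energy with zero-point energy in place of electronic energy raises the barrier, counted from the separated molecules, by 1.3 kcal/mol. Enthalpy comes next, with a barrier that comes to 17.9 kcal/mol in enthalpy above the separated molecules at ωB97M-V/def2-TZVP//B3LYP-D3(BJ)/def2-SVP in the gas phase. At B3LYP-D3(BJ)/def2-SVP in the gas phase, enthalpy in place of electronic energy moves the barrier, counted from the separated molecules, by 0.7 kcal/mol: the two values count as about the same.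

Now for free energy. The free energy of activation is the free energy of the saddle point minus the free energy of the starting state, and it is the quantity that enters a rate expression. For our saddle point you get a barrier that comes to 31.9 kcal/mol in free energy (harmonic, 1 atm) above the separated molecules at ωB97M-V/def2-TZVP//B3LYP-D3(BJ)/def2-SVP in the gas phase. At B3LYP-D3(BJ)/def2-SVP in the gas phase, free energy (harmonic, 1 atm) in place of electronic energy raises the barrier, counted from the separated molecules, by 14.7 kcal/mol. And the treatment of the low modes? Handled after Grimme, they give a barrier that comes to 32.4 kcal/mol in free energy (low modes after Grimme, 1 atm) above the separated molecules at ωB97M-V/def2-TZVP//B3LYP-D3(BJ)/def2-SVP in the gas phase. What about the standard state? Change it, and the list goes on with a barrier that comes to 30.0 kcal/mol in free energy (harmonic, 1 M) above the separated molecules at ωB97M-V/def2-TZVP//B3LYP-D3(BJ)/def2-SVP in the gas phase and a barrier that comes to 30.5 kcal/mol in free energy (low modes after Grimme, 1 M) above the separated molecules at ωB97M-V/def2-TZVP//B3LYP-D3(BJ)/def2-SVP in the gas phase.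

So far each count began at the separated molecules. Where else can it begin? The two partners can also meet in a complex, and that gives you a second zero. Counted from there, the saddle point has a barrier that comes to 23.4 kcal/mol in electronic energy above the complex of the two partners at ωB97M-V/def2-TZVP//B3LYP-D3(BJ)/def2-SVP in the gas phase. Free energy from this zero gives a barrier that comes to 26.3 kcal/mol in free energy (harmonic, 1 atm) above the complex of the two partners at ωB97M-V/def2-TZVP//B3LYP-D3(BJ)/def2-SVP in the gas phase. With the low modes after Grimme, you read a barrier that comes to 25.3 kcal/mol in free energy (low modes after Grimme, 1 atm) above the complex of the two partners at ωB97M-V/def2-TZVP//B3LYP-D3(BJ)/def2-SVP in the gas phase. How far apart do the two zeros lie? Counted from the complex of the two partners the barrier in electronic energy at B3LYP-D3(BJ)/def2-SVP in the gas phase is 8.4 kcal/mol higher than counted from the separated molecules. The depth of the complex is no sharp number here: in a double-zeta basis close partners borrow each other's basis functions, and that lowers both the complex and the transition state by a few kcal/mol against the separated molecules.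

Where does the step lead? The step has a reaction energy of -40.9 kcal/mol in electronic energy between the minima at the two ends of the path at B3LYP-D3(BJ)/def2-SVP in the gas phase. The path shows a reaction energy of -44.4 kcal/mol in electronic energy between the minima at the two ends of the path at ωB97M-V/def2-TZVP//B3LYP-D3(BJ)/def2-SVP in the gas phase.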